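The allyl member: `C=CC[N:8]=[N+:3]=[N-:4].c1cc(C[C:1]#[CH:5])co1>>C=CC[n:8]1[n:3][n:4][cH:5][c:1]1Cc1ccoc1`. The methyl member: `C[N:8]=[N+:3]=[N-:4].c1cc(C[C:1]#[CH:5])co1>>C[n:8]1[n:3][n:4][cH:5][c:1]1Cc1ccoc1`. Read from left to right, both reactions drawn here are of one class: each is a 1,3-dipolar cycloaddition of an azide to an alkyne.

In both the allyl member and the methyl member the alkyne partner is the same molecule: a furan ring carrying, on a ring carbon that is not bonded to the ring oxygen, a methylene group attached to C1 of a terminal alkyne, whose other carbon, C5, bears a hydrogen. The other partner in each is an organic azide, the chain N8, N3, N4, with the substituent on N8, the formal positive charge on N3 and the formal negative charge on N4. Two new bonds close a ring: N8-C1 forms and N4-C5 forms. As drawn, no bond breaks; C1-C5 drops from a triple to a double bond, and N8-N3 drops to a single bond. The one changed group sits directly on N8, an atom that gains a bond: the allyl member carries there a chain of three carbons, a methylene group joined to a terminal carbon-carbon double bond, and the methyl member a single carbon. The double bond of the allyl group is untouched in the drawn reaction. Each product is a triazole, a ring of five atoms, N8, N3, N4, C5 and C1; N8 keeps the allyl or methyl group, C1 keeps the methylene link to the furan ring, and C5 keeps its hydrogen.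

The energies in both media rest on the geometries optimised in the gas phase; the numbers compared are electronic energies at B3LYP-D3(BJ)/def2-SVP; at 1.0 kcal/mol or less a gap counts as too close to call; either member's barrier starts from the separated molecules. The allyl member comes to a barrier of 10.9 kcal/mol in the gas phase, the methyl member to one of 12.6 kcal/mol; between the two lies a gap of 1.7 kcal/mol, the allyl member being the lower. In a conductor-like polarizable continuum model of acetonitrile the calculation gives 12.8 kcal/mol for the allyl member and 14.8 kcal/mol for the methyl member: the two lie 2.0 kcal/mol apart, and the allyl member has the lower barrier. The change from the gas phase to the conductor-like model of acetonitrile moves the allyl member's barrier by +1.9 kcal/mol and the methyl member's by +2.2 kcal/mol: the gap (the methyl member's barrier less the allyl member's) goes from +1.7 kcal/mol to +2.0 kcal/mol and so moves by 0.3 kcal/mol. Over 420 counted pairs, made of 327 reactions of this class, by size, the median move is 2.0 kcal/mol for a barrier and 0.3 kcal/mol for a gap, and eight gaps of ten move by 0.8 kcal/mol or less; among the 226 pairs with a called gap in the gas phase the order is the same in the conductor-like model of acetonitrile for 185, the other way round for none and too close to call for 41; this pair is among those counted. Where a further pair of the class comes in, take the gap in the gas phase as the estimate of the gap in the conductor-like model of acetonitrile, usually to within 0.8 kcal/mol; the barriers themselves move at least twice as far: 2.0 kcal/mol in the median against 0.3 kcal/mol; these numbers leave aside how near the continuum model comes to the truth. With 0.3 kcal/mol, the move of this pair's gap lies within the allowance of 0.8 kcal/mol; and the order stands: the lower barrier is the allyl member's in the gas phase and in the conductor-like model of acetonitrile.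

How often such an estimate holds was counted on some computed cases of the class; for further cases it may hold less often.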